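Question: for the exchange `C#[CH:3].C[N:6](O)[C:1](N)=O>>C#[C:3][N:6](C)O.N[CH:1]=O`, how high is the barrier, how long are the changing bonds at the saddle point, and where between the two sides does the saddle point stand?

On seeing the structures, the forecaster thought of an exchange of partners between two single bonds inside a small ring of reacting atoms. The structures as drawn show the following. The reactants are `C#[CH:3]` and `C[N:6](O)[C:1](N)=O`. In the second reactant, N6 carries a methyl group, a hydroxyl group and the carbonyl carbon C1, and C1 also carries an amino group. The products are `C#[C:3][N:6](C)O` and `N[CH:1]=O`. Between the two sides C3-H3 breaks and N6-C1 breaks, while N6-C3 forms and C1-H3 forms. The reacting atoms C1, H3, C3 and N6 form a ring of four atoms at the transition state.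

The forecaster reasoned that four electrons would be pushed through this ring with no catalyst and no stabilising charge. It expected the barrier to be very high on these grounds. The forecaster argued that the hydrogen on the alkyne would be bound very strongly. The forecaster thought that the link between N6 and the carbonyl group would have amide-like conjugation that would have to be given up, and it thought that the oxygen on N6 would weaken this conjugation somewhat. The forecaster judged that C1 would take up H3 only reluctantly, since the remaining amino group would go on donating into the carbonyl group. The acidity of the alkyne hydrogen was expected to help little, since the forecaster reasoned that the acceptor would be a carbon atom and not a lone pair.

For the geometry, the forecaster pictured H3 as substantially transferred but shared between the two carbon atoms, so it expected C3-H3 to be clearly stretched. The contact between N6 and C3 was expected to be much less developed. The forecaster reasoned that the lone pair on N6 would have to turn from the carbonyl group toward the alkyne carbon, and that this carbon would have to bend. The forecaster assumed an energy cost for the step and a hydrogen roughly in the middle of its transfer, so it expected a late transition state.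

The RGD1 data set gives the saddle point and the energies: electronic energies at B3LYP-D3/TZVP in the gas phase, each side as the set optimised it, each molecule on its own. Ours, on the set's geometries, are the bond orders (Wiberg, IAO basis) and the IAO charges, at B3LYP-D3(BJ)/def2-SVP. The set assigned the saddle point to this reaction with a trained classifier, and it reports no path followed from it at a DFT level.

The hydrogen transfer is taken up at the bond that breaks: the optimised saddle point has a C3-H3 distance of 1.30 Å at the transition state. On this stretch, the forecast of 1.40 Å for C3-H3 is 0.10 Å longer than the calculated value and counts as a hit. The other side of the transfer appears as a C1-H3 distance of 1.52 Å.

Next comes the new bond to nitrogen, for which the geometry shows an N6-C3 distance of 1.45 Å. For that contact the result is plain: the forecast of 1.90 Å for N6-C3 is 0.45 Å longer than the calculated value. The bond that N6 gives up in exchange is found with an N6-C1 distance of 1.83 Å.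

The bond orders describe the same picture in another measure. Among the two forming bonds, the bond order of N6-C3 at the transition state, 0.93, is larger than that of C1-H3, 0.33. Among the two breaking bonds, the bond order of C3-H3 at the transition state, 0.51, and that of N6-C1, 0.49, are about the same. Expressed as shares of the change between reactant and product, N6-C3 has made 85% of its change in bond order at the transition state, and C1-H3 has made 37% of its change in bond order. For the breaking pair, C3-H3 has made 46% of its change in bond order, and N6-C1 has made 57% of its change in bond order.

That leaves the place of the saddle point between the two sides. On average the four forming and breaking bonds stand at 56% of their change in bond order. As to its position, the blind forecast that the transition state would be late does not hold: the saddle point is central.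

The energies answer the remaining part of the question. The two sides differ by a reaction energy that comes to 15.1 kcal/mol. For the back reaction there is a 59.9 kcal/mol reverse barrier above the separate products. In the forward direction the calculation gives a barrier above the separate reactants that comes to 75.0 kcal/mol. The blind forecast of 88.0 kcal/mol for the barrier lies 13.0 kcal/mol over the calculated value.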